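`C[Si-:5](C)[S@H+:3]C1(C2CC2)CC1`

Two methyl groups sit on Si5, which bears a formal negative charge. S3 beside it bears a formal positive charge, the hydrogen H3 and a carbon of a cyclopropane ring. That ring carbon has two ring methylene groups and a cyclopropyl group as its other neighbours, so no hydrogen stands on it. The step as drawn is `C[Si-:5](C)[S@H+:3]C1(C2CC2)CC1>>C[SiH:5](C)[S:3]C1(C2CC2)CC1`.

The step drawn here, read from left to right, is a shift of a hydrogen from sulfur to silicon in the Lewis adduct of a silylene with a single thiol molecule, the second half of the insertion into the S-H bond, computed in the gas phase.

What does the reactant look like around its reacting atoms? In `C[Si-:5](C)[SH+:3]C1(C2CC2)CC1`, Si5 has three bonds, to the two methyl carbons and to S3, and no hydrogen. S3 also has three bonds, to Si5, to H3 and to the ring carbon, and the two opposite formal charges stand on neighbouring atoms.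

Which bonds change? S3-H3 breaks and Si5-H3 forms, so H3 passes between two atoms that are already bonded to each other.

What is new in the product? In `C[SiH:5](C)[S:3]C1(C2CC2)CC1`, Si5 now bears the former H3 and has four bonds, S3 has two, and the formal charges are gone.

Barriers from the reactant at its lowest located minimum, in electronic energy, in the gas phase, on geometries optimised at B3LYP-D3(BJ)/def2-SVP.

10.9 kcal/mol at B3LYP-D3(BJ)/def2-SVP, 11.7 kcal/mol at B3LYP-D3(BJ)/def2-TZVP: this step's barrier moves by +0.8 kcal/mol between the two.

In its class 141 steps are computed alike, median move +1.1 kcal/mol; eight of ten are found in the span from +0.3 kcal/mol to +1.5 kcal/mol: this step lies inside that span.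

For a next step of this class computed alike, add the class's median to its barrier at B3LYP-D3(BJ)/def2-SVP and allow 0.8 kcal/mol either way for the barrier at B3LYP-D3(BJ)/def2-TZVP: eight of ten or more of the counted steps lay inside.

By themselves this step's two barriers differ by 0.8 kcal/mol; the median puts the sum at 12.0 kcal/mol, a distance of 0.3 kcal/mol: within the allowance.

This step is one of the 141 steps counted.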